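For the step `CCN(CC)/C(C)=N/c1c[c:4]([Cl:5])cc2nc(N3CCN(C)CC3)c(N3CCN(C)CC3)nc12.Fc1cc[c:3]([O-:2])cc1>>CCN(CC)/C(C)=N/c1c[c:4]([O:2][c:3]2ccc(F)cc2)cc2nc(N3CCN(C)CC3)c(N3CCN(C)CC3)nc12.[Cl-:5]`, what does the transition state look like at C4, and how large is the barrier?

What happens here is an attack of an anionic nucleophile at an aromatic carbon that carries a halogen.

The answer opens with the drawn structures. In the substrate, C4 is a carbon of a benzene ring and bears Cl5. Both ring neighbours of C4 bear hydrogen. The carbon beyond one neighbour carries the amidine nitrogen, and beyond the other lies a ring-fusion carbon. The fused second ring holds two nitrogens and carries two methylpiperazine groups on adjacent carbons. The 4-fluorophenoxide has its formal negative charge on O2, which is bonded to C3, and the fluorine stands para to C3. One bond forms, C4-O2, and one breaks, C4-Cl5. In the product, O2 bridges C3 and C4, and Cl5 appears as chloride.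

How close does O2 stand to C4 at the transition state, and how far from C4 does Cl5 stand? The substrate has C4-Cl5 at 1.75 Å at the path's reactant end, and the saddle point shows C4-O2 at 1.74 Å and C4-Cl5 at 1.79 Å in the transition state. The product has a C4-O2 length of 1.37 Å in the path's last minimum.

Distances alone leave the bonding open. Here GFN2-xTB supplied both the charges and the Wiberg bond orders. What bonding do these distances carry at C4? The saddle point has a bond order of 0.52 for C4-O2 in the transition structure and a bond order of 0.89 for C4-Cl5. The bond that joins O2 to its own ring has a bond order of 1.16 for C3-O2.

Which partner supplies the electrons for the new bond? The 4-fluorophenoxide has given up charge at the saddle point, and the substrate has taken up charge at the saddle point.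

The energies remain. For these, gas-phase electronic energy is meant, measured from the two partners' complex, unless noted. The source of both energies and geometries is OrbMol v2, which is a neural network potential.

How high does the saddle point stand? The step has a 31.3 kcal/mol barrier. The path was followed from one initial conformer.

Where does the step end? The answer is a reaction energy of -15.2 kcal/mol, from the first minimum to the last, the products staying together as one complex. The potential stands in for ωB97M-V with def2-TZVPD. To agree with DFT on steps of this kind, the energy of the saddle point was lowered by three tenths of a kcal/mol.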